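`C[C:3](=[O:5])[N:2](C)[Si:1](C)(C)C1OCCO1>>C/[C:3]([O:5][Si:1](C)(C)C1OCCO1)=[N:2]\C`

`C[C:3](=[O:5])[N:2](C)[Si:1](C)(C)c1ccoc1>>C/[C:3]([O:5][Si:1](C)(C)c1ccoc1)=[N:2]\C`

Taken from left to right as drawn, the one reaction is a 1,3-shift of a silyl group from nitrogen to oxygen and so is the other.

Both members share one skeleton: an acetyl group and a methyl group on N2, and Si1 bearing two methyl groups and the group that varies. On the left-hand side of each reaction stands a silyl amide, with the carbonyl at C3 and Si1 on N2. On the right-hand side stands a silyl imidate, with Si1 on O5 and C3 bonded to both O5 and N2. In both reactions, Si1-O5 is the new bond and Si1-N2 is lost. N2-C3 rises to a double bond, and C3-O5 drops to a single bond. The one group changed is the one on Si1. The 1,3-dioxolan-2-yl member carries a saturated five-membered ring with two oxygens, joined to Si1 through the ring carbon between them. The 3-furyl member carries a furan ring, joined to Si1 through a ring carbon once removed from the ring oxygen. On both sides this group sits directly on Si1, an atom whose bonds change: on the left-hand side Si1 links it to N2, on the right-hand side to O5.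

Two reaction energies within 1.0 kcal/mol of each other are too close to call; otherwise the more negative one is named as the lower; right-hand side less left-hand side, taken between the reactant and the product, each at its lowest located minimum: that is either member's reaction energy; the same structures, those optimised at B3LYP-D3(BJ)/def2-SVP, are used at both levels; the four reaction energies are electronic energies, computed for the gas phase.

Taken at B3LYP-D3(BJ)/def2-SVP, the reaction energy is 5.9 kcal/mol in the 1,3-dioxolan-2-yl member's case and 4.6 kcal/mol in the 3-furyl member's; the 3-furyl member's reaction energy is the lower of the two, by 1.3 kcal/mol.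

The 1,3-dioxolan-2-yl member has a reaction energy of 3.6 kcal/mol at ωB97M-V/def2-TZVP, the 3-furyl member one of 3.2 kcal/mol; the two differ by 0.4 kcal/mol: too close to call.

Subtracting the 1,3-dioxolan-2-yl member's reaction energy from the 3-furyl member's gives the energy of a formal exchange: the 3-furyl member's reaction forwards, the 1,3-dioxolan-2-yl member's backwards.

As the level changes, the 1,3-dioxolan-2-yl member's reaction energy shifts by -2.3 kcal/mol, the 3-furyl member's by -1.4 kcal/mol; the difference between the two changes by 0.9 kcal/mol, from -1.3 kcal/mol to -0.4 kcal/mol.

Within the class (244 counted pairs from 171 reactions), signs aside, the median is 1.8 kcal/mol for a reaction energy's shift and 0.4 kcal/mol for a difference's change, and 0.8 kcal/mol bounds the change in eight pairs out of ten; 119 pairs can be ranked at B3LYP-D3(BJ)/def2-SVP, and at ωB97M-V/def2-TZVP the ranking is unchanged in 87, reversed in 1 and lost, as too close, in 31; that count includes this pair.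

For a pair of the class that was not counted, take the difference at ωB97M-V/def2-TZVP to be its value at B3LYP-D3(BJ)/def2-SVP: within 0.8 kcal/mol of that value eight times out of ten; the ranking is kept in 87 of 119 ranked pairs; for a single reaction energy the median shift is 1.8 kcal/mol, two times the difference's 0.4 kcal/mol or more; whether either level is right in itself, these counts do not say.

In this pair the difference changes by 0.9 kcal/mol, outside the rule's 0.8 kcal/mol; at B3LYP-D3(BJ)/def2-SVP the lower reaction energy belongs to the 3-furyl member; at ωB97M-V/def2-TZVP the call is too close.

How often such an estimate holds was counted on some computed cases of the class; for further cases it may hold less often.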